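The bonds that have to be made and broken are named by the atom labels of the drawn reaction: `CC(C)(C)OC(=O)[C@@:3]1(C)[CH2:8][C:9](=O)[O:5]1>>CC(C)(C)OC(=O)[C:3](C)=[O:5].O=[C:9]=[CH2:8]`. The step drawn here, read from left to right, is a [2+2] cycloreversion of a beta-lactone to a ketene and a carbonyl compound. The ring bonds C8-C3 and O5-C9 break, and no bond joins two atoms that were unconnected in the reactant. The reactant `CC(C)(C)OC(=O)[C@@:3]1(C)[CH2:8][C:9](=O)[O:5]1` is a single molecule, a beta-lactone whose four-membered ring holds three carbons and one oxygen. In it, C3 is bonded to O5 and C8, bears a methyl group and a tert-butyl ester group, and has a drawn configuration. C8 is a methylene carbon joining C3 to C9, and C9 is the lactone carbonyl carbon, bonded to O5 and carrying an oxygen outside the ring. The product side holds two molecules. The carbonyl compound `C[C:3](=[O:5])C(=O)OC(C)(C)C` is tert-butyl pyruvate; it contains C3 and O5, and C3-O5 rises to a double bond, a ketone carbonyl. C3 has no drawn configuration there. The other product, `[CH2:8]=[C:9]=O`, is ketene; it contains C8 and C9, and C8-C9 rises to a double bond, with C9 also doubly bonded to its oxygen. C3 has four neighbouring atoms in the reactant and three in the product; C9 has three in the reactant and two in the product. Each reaction energy is the difference between the separate, relaxed molecules of the two sides: what the product side has, less what the reactant side has; the level is B3LYP-D3(BJ)/def2-SVP in the gas phase, for geometries and harmonic frequencies too; in this class one molecule becomes two. For this step the calculation gives a reaction energy of 32.1 kcal/mol in electronic energy and of 26.8 kcal/mol with zero-point energy: its correction is -5.3 kcal/mol. Zero-point energy is what vibrations hold even at absolute zero; one molecule ends as two, so some vibrations have turned into free motion, and the product side holds less zero-point energy. Over 8,144 computed steps of every class in which one molecule becomes two (up to 24 non-hydrogen atoms), the correction has a median of -3.8 kcal/mol, and four in five lie between -5.0 kcal/mol and -2.4 kcal/mol; for any such step of a class not counted here: take 3.8 kcal/mol off its electronic reaction energy; margin 1.4 kcal/mol. For the 167 steps counted in this class alone the correction has a median of -5.1 kcal/mol and spans -5.8 kcal/mol to -4.6 kcal/mol in four cases of five; this step lies inside that range. With the class known, take 5.1 kcal/mol off a further step's electronic reaction energy to get the one with zero-point energy, with a margin of 0.7 kcal/mol, that range's farthest reach from its median; such a margin covers the correction alone and says nothing of how accurate either reaction energy is. For this step the count of molecules alone leads to 28.3 kcal/mol, the calculation to 26.8 kcal/mol: a gap of 1.5 kcal/mol, outside the count's margin of 1.4 kcal/mol. With the class's median instead, 32.1 kcal/mol less 5.1 kcal/mol makes 27.0 kcal/mol, 0.2 kcal/mol away from the computed 26.8 kcal/mol, inside the class's margin of 0.7 kcal/mol; on this step the class's rule is the closer of the two.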